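`C/[CH:8]=[C:1](\O)[C:3](C)(C)[CH:2]=O`

Let us start with the bonds: C2-C8 forms and C3-C2 breaks. We draw the reactant, `C/[CH:8]=[C:1](\O)[C:3](C)(C)[CH:2]=O`, and read it off. C2 is the carbon of the aldehyde group, and it hangs on C3, the carbon that also carries two methyl groups. C3 is joined to C1, which bears the hydroxyl group, and C1 is doubly bonded to C8, the carbon with one methyl group and one hydrogen. In the product, `C[C@@H:8]([CH:2]=O)[C:1](O)=[C:3](C)C`, the aldehyde group stands on C8. The drawn double bond has moved along with it: C1-C8 drops to a single bond, and C3-C1 rises to a double bond. So the aldehyde group walks from one end of a three-carbon unit to the other, and the enol is redrawn on the opposite side of C1.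

At the saddle point the reacting atoms C2, C3, C1 and C8 form a ring of four atoms. We located that saddle point, and the minima on both sides of it, at B3LYP-D3(BJ)/def2-SVP; the other two levels are single points on those geometries.

Now our questions. How high is the barrier for this shift of the aldehyde group? And how does the number differ when we change the level?

Before any energy goes on the board, the convention: what follows is electronic energy at B3LYP-D3(BJ)/def2-SVP in the gas phase wherever nothing else is named, with each barrier counted from the minimum at the reactant end of the path.

We take the shifts before the barriers, beginning with the level that keeps the same basis set. In electronic energy in the gas phase, the change from B3LYP-D3(BJ)/def2-SVP to B3LYP/def2-SVP//B3LYP-D3(BJ)/def2-SVP moves the barrier, counted from the minimum at the reactant end of the path, by 0.1 kcal/mol, which counts as about the same. Next we turn to the remaining level. In electronic energy in the gas phase, the change from B3LYP-D3(BJ)/def2-SVP to ωB97M-V/def2-TZVP//B3LYP-D3(BJ)/def2-SVP raises the barrier, counted from the minimum at the reactant end of the path, by 3.5 kcal/mol.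

Then the barriers themselves, in the same order. For the geometry's own level we write down a 48.5 kcal/mol barrier in electronic energy above the minimum at the reactant end of the path at B3LYP-D3(BJ)/def2-SVP in the gas phase. Beside it on the board goes a 48.4 kcal/mol barrier in electronic energy above the minimum at the reactant end of the path at B3LYP/def2-SVP//B3LYP-D3(BJ)/def2-SVP in the gas phase. The third entry for this saddle point is a 52.0 kcal/mol barrier in electronic energy above the minimum at the reactant end of the path at ωB97M-V/def2-TZVP//B3LYP-D3(BJ)/def2-SVP in the gas phase.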